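I start with the 2-pyridyl member as drawn: `C/[N:6]=[CH:7]/[O:1][c:3]1ncc(-c2ccccn2)cn1>>C[N:6]([CH:7]=[O:1])[c:3]1ncc(-c2ccccn2)cn1`. C3 is a pyrimidine carbon with a ring nitrogen on each side, and it carries O1. O1 is joined to C7. C7 bears a hydrogen and a double bond to N6, and N6 bears a methyl group. C3-N6 forms and C3-O1 breaks. C7-N6 drops to a single bond and O1-C7 rises to a double bond. That leaves a formyl group on N6, and N6 on the ring.

Now the partner, the isobutyl member: `C/[N:6]=[CH:7]/[O:1][c:3]1ncc(CC(C)C)cn1`. I compare the two and find one change. The 2-pyridyl group gives way to the isobutyl group on the ring carbon across from C3. That carbon gains no bond and loses none. It is no neighbour of a reacting atom either. The change sits further off.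

What would a forecaster make of that? The forecaster pictured a transition state like a negatively charged addition intermediate at C3. It reasoned that the charge would spread onto the two flanking nitrogens and onto the ring position across from C3. The isobutyl group was expected to offer no conjugative relief. The 2-pyridyl ring was expected to draw charge out of the pyrimidine at that position. The forecaster concluded that the 2-pyridyl member would have the lower barrier. It guessed a figure for the gap as well.

I need the setting before any energy. The setting, unless another is named: electronic energy, ωB97M-V/def2-TZVP//B3LYP-D3(BJ)/def2-SVP, the gas phase, with a barrier measured from the reactant at its lowest located minimum. The blind forecast that the 2-pyridyl member would have the lower barrier holds: the barrier in electronic energy above the reactant at its lowest located minimum at ωB97M-V/def2-TZVP//B3LYP-D3(BJ)/def2-SVP in the gas phase for the 2-pyridyl member, 34.4 kcal/mol, is lower than that for the isobutyl member, 36.8 kcal/mol. In the calculation, the barrier in electronic energy above the reactant at its lowest located minimum at ωB97M-V/def2-TZVP//B3LYP-D3(BJ)/def2-SVP in the gas phase of the 2-pyridyl member lies 2.4 kcal/mol below that of the isobutyl member. As for the size of that gap, the blind forecast of 3.0 kcal/mol for the gap by which the 2-pyridyl member would lie below the other, both barriers taken in electronic energy above the reactant at its lowest located minimum at ωB97M-V/def2-TZVP//B3LYP-D3(BJ)/def2-SVP in the gas phase, came out 0.6 kcal/mol too large, which counts as a hit.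

Now I go to the two transition states. I fix the terms: by bond order is meant the Wiberg bond order in the IAO basis, by charge the IAO charge, at B3LYP-D3(BJ)/def2-SVP. Both bonds sit on C3, and I take them in turn. I ask how far C3-N6 has come, then how far C3-O1 has come, then what sits on C3, O1 and N6. The two members are about the same in the share of its change in bond order that C3-N6 has made, the share of its change in bond order that C3-O1 has made, the charge on C3, the charge on O1 and the charge on N6, all at the transition state. Where on the path does each saddle point stand? The transition state is central in both members.

Next I go to the end of the step. In the calculation, the reaction energy in electronic energy between the reactant and the product, each at its lowest located minimum at ωB97M-V/def2-TZVP//B3LYP-D3(BJ)/def2-SVP in the gas phase for the isobutyl member, -23.6 kcal/mol, and that for the 2-pyridyl member, -24.5 kcal/mol, are about the same. I finish on the barriers again: the barrier in electronic energy above the reactant at its lowest located minimum at B3LYP-D3(BJ)/def2-SVP in the gas phase for the 2-pyridyl member, 33.2 kcal/mol, is lower than that for the isobutyl member, 35.3 kcal/mol.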